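Start at the reactant end of the path and trust only what is drawn: `[CH2:9]=[CH:6][CH2:2][B-:7](F)(F)[N+:1](=[CH2:3])C1CCCC1`. Here B7 carries two fluorines, the allyl carbon C2 and the nitrogen N1, and it bears the formal negative charge. N1 bears the formal positive charge; it holds the cyclopentyl ring and is doubly bonded to the methylene carbon C3. The allyl chain runs from C2 through C6 to C9, and its double bond joins C6 and C9.

Now the whole change as drawn: `F[B-:7](F)([CH2:2][CH:6]=[CH2:9])[N+:1](C1CCCC1)=[CH2:3]>>F[B:7](F)[N:1](C1CCCC1)[CH2:3][CH2:9][CH:6]=[CH2:2]`.

The step drawn here, read from left to right, is a transfer of the allyl group from boron to the imine carbon within the adduct of an allylborane with an imine, over a ring of six, giving an aminoborane.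

Check the two sides against each other, atom by atom. C9-C3 forms, and C2-B7 breaks. C6-C2 rises to a double bond. C9-C6 drops to a single bond, and N1-C3 drops to a single bond. B7-N1 is drawn single on both sides, and the right-hand side shows no formal charge on B7 or N1. Both fluorines stay on B7, and the cyclopentyl ring stays on N1. The chain is now tied to C3 through C9, and C2 is a terminal methylene. Walk the ring atom by atom: B7, N1, C3, C9, C6, C2, and back to B7. These six atoms are the ring in which the bonds form and break, and at the transition state they lie in a chair.

Every number needs its terms fixed. Unless something else is named, barriers are counted from the minimum at the reactant end of the path and given in electronic energy, in the gas phase, at B3LYP-D3(BJ)/def2-SVP. Bond orders are Wiberg bond orders in the IAO basis.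

Look at C9 and C3, and at C2 and B7: how far apart does each pair stand on the climb? At 26% of the stretch of the path in which the bonds change, the electronic energy at B3LYP-D3(BJ)/def2-SVP in the gas phase is 5.3 kcal/mol above the minimum at the reactant end of the path, with C9-C3 at 2.34 Å (bond order 0.23), C2-B7 at 1.72 Å (0.71).

Where does the transition state lie? The transition state is reached at 41% of the stretch of the path in which the bonds change.

How high is that saddle point? The calculation gives a barrier of 6.8 kcal/mol at B3LYP-D3(BJ)/def2-SVP in the gas phase, in electronic energy, above the minimum at the reactant end of the path. Right beside it stands a barrier of 10.0 kcal/mol at ωB97M-V/def2-TZVP//B3LYP-D3(BJ)/def2-SVP in the gas phase, in electronic energy, above the minimum at the reactant end of the path.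

Is this transition state early or late? At the transition state the two forming and breaking bonds stand, on average, at 37% of their change in bond order; under 40% counts as early and over 60% as late, so it is early; the per cent of the stretch measures something else, the place on the way. Along the path the bonds change in one stage.

Beyond the saddle point, what remains of C2-B7, and where does C9-C3 stand? At 98% of the stretch of the path in which the bonds change, the electronic energy at B3LYP-D3(BJ)/def2-SVP in the gas phase is 16.7 kcal/mol below the minimum at the reactant end of the path, with C9-C3 at 1.57 Å (bond order 0.96), C2-B7 at 2.52 Å (0.08).

From the point at 98% of that stretch the energy has 5.7 kcal/mol yet to fall to the minimum at the product end of the path. The whole step carries a reaction energy of -22.4 kcal/mol at B3LYP-D3(BJ)/def2-SVP in the gas phase, in electronic energy, between the minima at the two ends of the path.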